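`CC[C:5](CC)=[N+:8](C)[BH3-:4]>>CC[CH:5](CC)[N:8](C)[BH2:4]`

`CCC[C:5](CCC)=[N+:8](C)[BH3-:4]>>CCC[CH:5](CCC)[N:8](C)[BH2:4]`

One class holds both reactions shown: taken from left to right as drawn, either one is a hydride shift from boron to carbon in the Lewis adduct of a borane and an imine.

The two reactions differ in one thing: the two groups on C5 are ethyl groups in the ethyl member and propyl groups in the propyl member. The left-hand side of each reaction is a single molecule in which B4 is bonded to N8 and carries three hydrogen atoms, H4 among them. N8 also carries a methyl group and is joined to C5 by a double bond. As drawn, N8 bears a formal positive charge and B4 a formal negative charge. The right-hand side of each reaction is again a single molecule, in which B4 carries two hydrogen atoms and both formal charges are gone. In both reactions the right-hand side has a bond that the left-hand side lacks, H4-C5, and the B4-H4 bond is gone. The C5-N8 bond drops to a single bond. C5 is therefore an atom whose bonds change, and on both sides of each reaction the varied groups sit directly on that atom.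

The structures of reactants and products were optimised once, in the gas phase, and both media use them; only the medium changes; the reaction energies stay electronic and at B3LYP-D3(BJ)/def2-SVP; both reaction energies are defined alike: the difference between the reactant and the product, each at its lowest located minimum, with the left-hand side subtracted; which member has the lower, that is the more negative, reaction energy is said only for differences above 1.0 kcal/mol.

In the gas phase the ethyl member shows a reaction energy of -25.3 kcal/mol, the propyl member one of -23.3 kcal/mol; the ethyl member's reaction energy is the lower of the two, by 2.0 kcal/mol.

Taken in a conductor-like polarizable continuum model of acetonitrile, the reaction energy is -18.2 kcal/mol in the ethyl member's case and -16.1 kcal/mol in the propyl member's; the two differ by 2.1 kcal/mol, with the ethyl member the lower.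

The difference, the propyl member's reaction energy less the ethyl member's, is itself a reaction energy: that of a formal exchange, the propyl member's reaction run forwards and the ethyl member's run backwards.

The step from the gas phase to the conductor-like model of acetonitrile changes the reaction energy of the ethyl member by +7.1 kcal/mol and that of the propyl member by +7.2 kcal/mol; the difference was +2.0 kcal/mol and becomes +2.1 kcal/mol: a change of 0.1 kcal/mol.

For this class the count runs over 115 pairs, which draw on 80 reactions: the median shift of a reaction energy is 5.5 kcal/mol in size, the median change of a difference 0.6 kcal/mol; eight in ten differences change by 1.0 kcal/mol or less; 79 pairs can be ranked in the gas phase, and in the conductor-like model of acetonitrile the ranking is unchanged in 69, reversed in none and lost, as too close, in 10; that count includes this pair.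

If a further pair from the class is to be judged, the difference in the gas phase is kept as the estimate in the conductor-like model of acetonitrile, with 1.0 kcal/mol either way covering eight cases out of ten; the ranking is kept in 69 of 79 ranked pairs; the 0.6 kcal/mol of a difference compares with 5.5 kcal/mol for a reaction energy on its own: at least double; what is measured is the change of medium, not the error of the continuum model.

Held against that rule, this pair's difference changes by 0.1 kcal/mol, within the rule's 1.0 kcal/mol; and the ethyl member keeps the lower reaction energy from the gas phase to the conductor-like model of acetonitrile.

How often such an estimate holds was counted on some computed cases of the class; for further cases it may hold less often.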